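In `C[c:8]1[n:2][n:7](-c2ccccc2Cl)[c:6](=O)[o:1]1>>C[C:8]#[N+:2][N-:7]c1ccccc1Cl.O=[C:6]=[O:1]`, C8-O1 and N7-C6 are the two bonds that have to break, and no bond has to form between atoms that are unbonded on the left. The step drawn here, read from left to right, is a loss of carbon dioxide from a 1,3,4-oxadiazol-2(3H)-one to a nitrile imine. The molecule on the left is a five-membered ring of one oxygen atom, two adjacent nitrogen atoms and two carbon atoms, with a carbonyl oxygen outside the ring. C8 carries a methyl group, and N7 carries a phenyl ring with a chlorine atom on the ring carbon next to the point of attachment. Breaking C8-O1 separates O1 from the carbon that bears the methyl group. Breaking N7-C6 separates the carbonyl carbon from the nitrogen that bears the chlorophenyl ring. The ring opens at these two places and its atoms fall into two sets. C6 and O1, with the carbonyl oxygen, make up `O=[C:6]=[O:1]`, in which C6-O1 rises to a double bond. C8, N2 and N7 make up the open chain `C[C:8]#[N+:2][N-:7]c1ccccc1Cl`. C8-N2, drawn as a double bond on the left, is drawn as a triple bond on the right. N2 bears a formal positive charge and N7 a formal negative charge on the right, and both atoms are drawn neutral on the left. Both reaction energies are differences between the separate, relaxed molecules of the two sides, product side less reactant side; in this class one molecule becomes two; geometries, harmonic frequencies and energies are all computed at B3LYP-D3(BJ)/def2-SVP in the gas phase; each species counts as an ideal gas at 1 atm, 298.15 K. The correction of this step is -16.4 kcal/mol: its reaction energy is 40.8 kcal/mol in electronic energy and 24.4 kcal/mol in free energy. -13.9 kcal/mol is the entropy term by itself: splitting one molecule into two trades vibration for translation and rotation; beside the entropy term stands -2.5 kcal/mol of zero-point energy and thermal enthalpy. Whatever the class, over 8,144 computed steps in which one molecule becomes two, the largest with 24 non-hydrogen atoms, the correction has a median of -15.1 kcal/mol, and four in five lie between -17.1 kcal/mol and -13.3 kcal/mol; for a similar step of a class not counted here: take 15.1 kcal/mol off its electronic reaction energy; margin 2.0 kcal/mol. That margin comes from the steps counted, most of which lose a small molecule, and does not hold for every class: many steps that split a molecule take off about 18 kcal/mol. For the 111 steps counted in this class alone the correction has a median of -16.4 kcal/mol and spans -16.9 kcal/mol to -15.7 kcal/mol in four cases of five; this step's own correction lies inside that range. On a further step of the class the estimate of the reaction energy in free energy is its electronic reaction energy less 16.4 kcal/mol, give or take 0.7 kcal/mol, that range's farthest reach from its median; both margins are on the correction between the two kinds of energy, neither on the level's own error. On this step the coarser rule gives 25.7 kcal/mol against 24.4 kcal/mol computed: 1.3 kcal/mol apart, inside the coarser rule's margin of 2.0 kcal/mol. With the class's median, 40.8 kcal/mol less 16.4 kcal/mol, the estimate for this step, 24.4 kcal/mol, meets the computed value to the tenth; here the class's rule comes nearer.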